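On the left of `Clc1ccc([N:8]=[N+:9]=[N-:4])cc1.CS(=O)(=O)/[CH:5]=[CH:7]/C>>CS(=O)(=O)[C@@H:5]1[N:8](c2ccc(Cl)cc2)[N:9]=[N:4][C@H:7]1C`, N8 of the azide carries the para-chlorophenyl ring, N9 is the middle nitrogen and N4 is the bare end nitrogen. The alkene has the methylsulfonyl group on C5 and a methyl group on C7, with one hydrogen on each of the two carbons. On the right, N8-C5 and N4-C7 are new bonds, and they close a ring of five atoms: C5, N8, N9, N4 and C7. C5-C7 drops to a single bond, and N8-N9 drops to a single bond as well. The aryl-bearing nitrogen and the sulfonyl-bearing carbon are now neighbours in that ring.

As drawn, from left to right, this step is a 1,3-dipolar cycloaddition of an azide to an alkene.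

Now the question a chemist puts to this step: how high is its barrier? And which number deserves that name, when one saddle point can be quoted in several kinds of energy and from more than one starting point?

The level is ωB97M-V/def2-TZVP//B3LYP-D3(BJ)/def2-SVP in the gas phase, the energies are given in electronic energy and a barrier is counted from the separated molecules, unless something else is named. Starting from the bare electronic energy, the calculation finds a barrier that comes to 18.0 kcal/mol above the separated molecules, in electronic energy at ωB97M-V/def2-TZVP//B3LYP-D3(BJ)/def2-SVP in the gas phase. Zero-point energy comes next, and it brings a barrier that comes to 19.1 kcal/mol above the separated molecules, in electronic energy with zero-point energy at ωB97M-V/def2-TZVP//B3LYP-D3(BJ)/def2-SVP in the gas phase.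

The enthalpy of activation is the difference in heat content between the saddle point and the starting molecules, with zero-point and thermal vibrational energy included. For this step the enthalpy gives a barrier that comes to 18.6 kcal/mol above the separated molecules, in enthalpy at ωB97M-V/def2-TZVP//B3LYP-D3(BJ)/def2-SVP in the gas phase. At B3LYP-D3(BJ)/def2-SVP in the gas phase, enthalpy in place of electronic energy moves the barrier, counted from the separated molecules, by 0.6 kcal/mol: the two values count as about the same.

Free energy is the next stop, and the harmonic treatment gives a barrier that comes to 32.6 kcal/mol above the separated molecules, in free energy (harmonic, 1 atm) at ωB97M-V/def2-TZVP//B3LYP-D3(BJ)/def2-SVP in the gas phase. Treating the low modes after Grimme gives a barrier that comes to 33.7 kcal/mol above the separated molecules, in free energy (low modes after Grimme, 1 atm) at ωB97M-V/def2-TZVP//B3LYP-D3(BJ)/def2-SVP in the gas phase. The other standard state brings a barrier that comes to 30.7 kcal/mol above the separated molecules, in free energy (harmonic, 1 M) at ωB97M-V/def2-TZVP//B3LYP-D3(BJ)/def2-SVP in the gas phase. That standard state with the low-mode treatment brings a barrier that comes to 31.8 kcal/mol above the separated molecules, in free energy (low modes after Grimme, 1 M) at ωB97M-V/def2-TZVP//B3LYP-D3(BJ)/def2-SVP in the gas phase.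

So far every number has been counted from the separated molecules. The two partners also form a complex, and that minimum at the reactant end of the path is a second place to start. Where does the count stand from there?

From that complex, the calculation reports a barrier that comes to 24.1 kcal/mol above the complex of the two partners, in electronic energy at ωB97M-V/def2-TZVP//B3LYP-D3(BJ)/def2-SVP in the gas phase. With the harmonic treatment of free energy, the same saddle point shows a barrier that comes to 27.8 kcal/mol above the complex of the two partners, in free energy (harmonic, 1 atm) at ωB97M-V/def2-TZVP//B3LYP-D3(BJ)/def2-SVP in the gas phase. With the low modes after Grimme, it shows a barrier that comes to 26.5 kcal/mol above the complex of the two partners, in free energy (low modes after Grimme, 1 atm) at ωB97M-V/def2-TZVP//B3LYP-D3(BJ)/def2-SVP in the gas phase.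

Comparing the two zeros, counted from the complex of the two partners the barrier in electronic energy at B3LYP-D3(BJ)/def2-SVP in the gas phase is 9.9 kcal/mol higher than counted from the separated molecules. The depth of the complex is no sharp number here: in a double-zeta basis close partners borrow each other's basis functions, and that lowers both the complex and the transition state by a few kcal/mol against the separated molecules.

Where does the step lead? The path shows a -17.5 kcal/mol reaction energy between the minima at the two ends of the path, in electronic energy at B3LYP-D3(BJ)/def2-SVP in the gas phase. The step delivers a -21.2 kcal/mol reaction energy between the minima at the two ends of the path, in electronic energy at ωB97M-V/def2-TZVP//B3LYP-D3(BJ)/def2-SVP in the gas phase.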